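`C[C:9](C)=[S+:8][O-:5].CC[C:7]#[C:3]C`

Note to self, start with the drawing. C9 carries two methyl groups and is double-bonded to S8, and S8 in turn bears O5. S8 has a formal plus charge and O5 a formal minus charge. In the other molecule, C3 carries a methyl group, C7 carries an ethyl group, and C3-C7 is the triple bond between them. Neither alkyne carbon has a hydrogen on it.

The step as drawn: `C[C:9](C)=[S+:8][O-:5].CC[C:7]#[C:3]C>>CC[C:7]1=[C:3](C)[C:9](C)(C)[S:8][O:5]1`

The step drawn here, read from left to right, is a 1,3-dipolar cycloaddition of a sulfine (a thiocarbonyl oxide) to an alkyne.

Reading across the arrow, two bonds form: C9-C3 and O5-C7. So C9, the carbon with the two methyl groups, ends up bonded to C3, the carbon with the methyl group, and O5 ends up bonded to C7, the carbon with the ethyl group. C9-S8 drops to a single bond. C3-C7 is drawn triple on the left and double on the right. S8-O5 is drawn single on both sides. The drawn product has a five-membered ring, running C7, C3, C9, S8, O5 and back to C7, and it carries no formal charges. C9 now has four neighbours: two methyl carbons, S8 and C3.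

Conventions for these notes: what follows is electronic energy at B3LYP-D3(BJ)/def2-SVP in the gas phase wherever nothing else is named, with each barrier counted from the complex of the two partners. Also, bond orders are Wiberg bond orders in the IAO basis and charges are IAO charges.

The pairs to watch are C9 with C3 and O5 with C7. At 26% of the stretch of the path in which the bonds change the electronic energy at B3LYP-D3(BJ)/def2-SVP in the gas phase is 21.5 kcal/mol above the complex of the two partners, with C9-C3 at 2.43 Å (bond order 0.18), O5-C7 at 2.27 Å (0.17).

Where does the transition state lie? The transition state comes at 39% of the stretch of the path in which the bonds change.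

How far have the two forming bonds come by then? The two forming bonds have made 31% of their change in bond order at the transition state, on average: by that measure (under 40% early, over 60% late) it is early; where it lies on the way, in per cent of the stretch, is another measure.

How high is the transition state? The calculation gives a 23.5 kcal/mol barrier in electronic energy above the complex of the two partners at B3LYP-D3(BJ)/def2-SVP in the gas phase. Beside it stands a 30.4 kcal/mol barrier in electronic energy above the complex of the two partners at ωB97M-V/def2-TZVP//B3LYP-D3(BJ)/def2-SVP in the gas phase.

The path has a single stage.

How do C9-C3 and O5-C7 stand near the close of the stretch? At 98% of the stretch of the path in which the bonds change the electronic energy at B3LYP-D3(BJ)/def2-SVP in the gas phase is 27.5 kcal/mol below the complex of the two partners, with C9-C3 at 1.62 Å (bond order 0.93), O5-C7 at 1.46 Å (0.96).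

The point at 98% of that stretch is not the path's end: its energy stands 18.0 kcal/mol above the minimum at the product end of the path. The step has a -45.5 kcal/mol reaction energy in electronic energy between the minima at the two ends of the path at B3LYP-D3(BJ)/def2-SVP in the gas phase. The def2-SVP basis is too small for the bonds of oxidised sulfur. This step's reaction energy is better taken from ωB97M-V/def2-TZVP, which on the same geometries gives -38.4 kcal/mol.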